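Let us start with what sits around the reacting atoms in the step on our board, `Fc1ccc([NH2+:3][BH3-:9])cc1.FC[CH:7]=[O:4]>>Fc1ccc([NH:3][BH2:9])cc1.FC[CH2:7][OH:4]`. N3 carries H3, B9 and a ring bearing fluorine para to nitrogen, and B9 carries H9. As drawn, N3 has a formal positive charge and B9 a formal negative one. C7 carries O4 in a carbonyl group and, next to it, a fluoromethyl group. The step drawn here, read from left to right, is a transfer of two hydrogens from an amine borane to a carbonyl group. Partner A is `[BH3-:9][NH2+:3]c1ccc(F)cc1`, which bears B9, N3, H3 and H9, and partner B is `[O:4]=[CH:7]CF`, which bears O4 and C7.

Reading the two sides of the arrow, we see two bonds form, H3-O4 and H9-C7, and two break, H3-N3 and B9-H9, and C7-O4 drops to a single bond.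

From the structures alone, one would expect the fluorinated ring to pull electron density from N3 and so make H3 easier to hand to O4. The fluoromethyl group should make C7 more eager to accept H9 and O4 a somewhat weaker base. The forecaster reasoned that O4 would be more basic than B9 would be hydridic once the carbonyl started to polarize. It concluded that H3-O4 would be further along than H9-C7 at the transition state. The forecaster also reasoned that two strong new bonds and an activated C7 should ease the climb.

Now to the saddle point itself. The calculation locates it with a single imaginary frequency of 578i cm-1, and the path runs in one stage. The optimised structure has H3-O4 at 1.42 Å and H9-C7 at 1.41 Å and H3-N3 at 1.12 Å and B9-H9 at 1.35 Å at the transition state. For the oxygen side, the forecast of 1.25 Å for H3-O4 was 0.17 Å too short. Over on the carbon side, the forecast of 1.50 Å for H9-C7 was 0.09 Å too long, which counts as a hit.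

Our yardsticks sit on the two ends of the path. We start from H3-N3 at 1.03 Å at the reactant end of the path and B9-H9 at 1.23 Å. We arrive at H3-O4 at 0.97 Å at the product end of the path and H9-C7 at 1.11 Å.

Lengths are one scale, and we want a second. Bond orders are Wiberg bond orders in the IAO basis and charges are IAO charges, at B3LYP-D3(BJ)/def2-SVP. Around H3, H3-O4 stands at 25% of its change in bond order at the transition state, and H3-N3 stands at 25% of its change in bond order. Along the path H3-O4 and H3-N3 change together. Around H9, H9-C7 stands at 42% of its change in bond order at the transition state, and B9-H9 stands at 45% of its change in bond order. The blind forecast that H3-O4 would be further along than H9-C7 at the transition state does not hold: at the transition state, H3-O4 is less advanced than H9-C7. Among the heavy atoms we find C7-O4 with a bond order of 1.40 at the transition state and B9-N3 with a bond order of 0.86. The four forming and breaking bonds have made 34% of their change in bond order on average, and the transition state is early.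

Which partner gives electrons? Partner A has given up 0.27 e of charge at the transition state, and partner B has taken up 0.27 e of charge at the transition state. On the orbital side, the gap from the HOMO of partner A to the LUMO of partner B at B3LYP-D3(BJ)/def2-SVP, 5.8 eV, is smaller than the gap from the HOMO of partner B to the LUMO of partner A at B3LYP-D3(BJ)/def2-SVP, 6.3 eV.

Now we turn to energies. Unless something else is named, barriers are counted from the complex of the two partners and given in electronic energy with zero-point energy, in the gas phase, at ωB97M-V/def2-TZVP//B3LYP-D3(BJ)/def2-SVP. What does it cost to bend each partner into shape? The electronic distortion energy of partner B at B3LYP-D3(BJ)/def2-SVP in the gas phase, 12.5 kcal/mol, is smaller than that of partner A, 16.2 kcal/mol. Once bent, the two partners meet with an electronic interaction energy of -34.5 kcal/mol between the two distorted partners at the transition state at B3LYP-D3(BJ)/def2-SVP in the gas phase.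

How high is the climb? The calculation gives a barrier that comes to 10.7 kcal/mol in electronic energy with zero-point energy above the complex of the two partners at ωB97M-V/def2-TZVP//B3LYP-D3(BJ)/def2-SVP in the gas phase. The blind forecast of 15.0 kcal/mol for the barrier in electronic energy with zero-point energy above the complex of the two partners at ωB97M-V/def2-TZVP//B3LYP-D3(BJ)/def2-SVP in the gas phase was 4.3 kcal/mol too high. Where does the step end? Past the saddle point comes a reaction energy of -21.3 kcal/mol in electronic energy with zero-point energy between the minima at the two ends of the path at ωB97M-V/def2-TZVP//B3LYP-D3(BJ)/def2-SVP in the gas phase.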